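What happens to the bonds in `C/[N:2]=[CH:1]\[C:4](C)=[CH:8]/C>>C[N:2]1[CH:1]=[C:4](C)[C@H:8]1C`, and how far does its barrier depend on the way it is computed?

One bond has to be made, C8-N2, and nothing has to be broken outright. Three other bonds change order: C4-C8 drops to a single bond, C4-C1 rises to a double bond, and C1-N2 drops to a single bond. By its class are meant the steps of two public data sets, computed anew, that share its pattern of bonds formed, broken and changed in order between the same elements.

Now take the reactant along its chain. It is an open molecule with no ring, and the atoms that react stand in a row: N2, C1, C4, C8. N2 is the nitrogen of an imine; it carries a methyl group and a double bond to C1. C1 carries one hydrogen and is joined by a single bond to C4. C4 carries a methyl group and a double bond to C8. C8, at the other end of the row, carries one hydrogen and a methyl group. The two double bonds therefore stand on either side of the single bond C4-C1, with nitrogen at one end of the system and a carbon bearing a methyl group at the other.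

Nothing enters and nothing leaves: reactant and product are neutral isomers, and no hydrogen or methyl group changes its atom.

The product is a four-membered ring of one nitrogen and three carbons, with one double bond inside it. The new bond C8-N2 closes that ring, and N2 now bears three single bonds: to its methyl group, to C1 and to C8. C8 now carries four different groups and is a stereocentre.

On geometries from B3LYP-D3(BJ)/def2-SVP throughout: electronic energies in the gas phase, with barriers from the minimum at the reactant end of the path. 61.5 kcal/mol at B3LYP/def2-SVP, 61.5 kcal/mol at B3LYP-D3(BJ)/def2-SVP: this step's barrier moves by 0.0 kcal/mol between the two. Eight of ten of the 261 steps of its class computed alike show a move between -0.7 kcal/mol and +0.4 kcal/mol, with a median of -0.1 kcal/mol: this step lies inside that span. The class's median move, -0.1 kcal/mol, is small: what counts on a next step of this class computed alike is the allowance: the barrier at B3LYP/def2-SVP with the median added came within 0.6 kcal/mol of the barrier at B3LYP-D3(BJ)/def2-SVP in eight of ten or more of these steps. On this step itself 61.5 kcal/mol with the median added gives 61.4 kcal/mol, 0.1 kcal/mol from the 61.5 kcal/mol at B3LYP-D3(BJ)/def2-SVP: within that allowance; with nothing added the two barriers lie 0.0 kcal/mol apart; this step is itself among the 261 steps counted.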